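`O=[C:2]([CH:9]=[N+:1]=[N-:5])[CH2:6]Cc1ccncc1>>[N:5]#[N:1].O=[C:2]=[CH:9][CH2:6]Cc1ccncc1`

`O=[C:2]([CH:9]=[N+:1]=[N-:5])[CH2:6]CC1CCC1>>[N:5]#[N:1].O=[C:2]=[CH:9][CH2:6]CC1CCC1`

Read from left to right, both reactions drawn here are of one class: each is a Wolff rearrangement.

What stays the same in both reactions is the working end of the chain. Each starting molecule is a diazo ketone. C2 is the carbonyl carbon; on one side it carries the diazo carbon C9, capped by N1 and N5, and on the other the methylene carbon C6. The bond changes are the same in the two reactions. C9-N1 breaks, and N1 and N5 leave as dinitrogen. C6-C2 breaks and C6-C9 forms, which moves the methylene carbon across from C2 to C9. C2-C9 rises to a double bond, and N1-N5 to a triple bond. Past C6 the chain runs to one further methylene carbon, which has no label and takes no part in the bond changes. That carbon carries the one group that differs. In the 4-pyridyl member it is a pyridine ring, six atoms with one nitrogen, joined through the ring carbon opposite that nitrogen. In the cyclobutyl member it is a saturated ring of four carbons. Either group sits further off, on no reacting atom but on a neighbour of C6. The other product in each case is a ketene, with the oxygen on C2 and the chain and its ring hanging from C9 through C6.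

One set of geometries, from B3LYP-D3(BJ)/def2-SVP, serves both kinds of energy, and the harmonic frequencies come from there too; the two barriers have the same kind of zero: the reactant at its lowest located minimum; the level B3LYP-D3(BJ)/def2-SVP and the gas phase apply to every barrier here; no lower barrier is named where the two lie within 1.0 kcal/mol; for the free energies every molecule counts as an ideal gas at 1 atm and 298.15 K.

In electronic energy, the 4-pyridyl member has a barrier of 44.2 kcal/mol and the cyclobutyl member one of 43.6 kcal/mol: the two lie 0.6 kcal/mol apart, too close to call.

For the 4-pyridyl member the barrier in free energy is 40.2 kcal/mol, for the cyclobutyl member it is 38.8 kcal/mol; the cyclobutyl member's is the lower by 1.4 kcal/mol.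

The barriers move by -4.0 kcal/mol for the 4-pyridyl member and by -4.8 kcal/mol for the cyclobutyl member between electronic energy and free energy; taken as the cyclobutyl member's barrier less the 4-pyridyl member's, the gap is -0.6 kcal/mol in electronic energy and -1.4 kcal/mol in free energy, a move of 0.8 kcal/mol.

Across 65 counted pairs of 69 reactions in this class, a single barrier moves by a median of 5.0 kcal/mol, the gap of a pair by a median of 1.0 kcal/mol, signs left aside; eight of ten gaps stay within 1.9 kcal/mol; of the 24 pairs whose gap is called in electronic energy, the order in free energy is the same in 16, the reverse in 1 and too close to call in 7; this pair is one of those counted.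

Should a further pair of this class come up, the gap in free energy is estimated as the gap in electronic energy, plus or minus 1.9 kcal/mol in eight cases of ten; the barriers themselves move at least twice as far: 5.0 kcal/mol in the median against 1.0 kcal/mol; what is counted is what the change of the kind of energy does to a pair's gap, not the error of the harmonic treatment.

This pair's own move of the gap, 0.8 kcal/mol, lies within the 1.9 kcal/mol that covers eight cases of ten; in electronic energy the two are too close to call; in free energy the cyclobutyl member has the lower barrier.

How often such an estimate holds was counted on some computed cases of the class; for further cases it may hold less often.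

On the same geometries the more reliable ωB97M-V/def2-TZVP gives electronic barriers of 35.2 kcal/mol for the 4-pyridyl member and 33.4 kcal/mol for the cyclobutyl member. By those values the cyclobutyl member has the lower barrier.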